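Which groups sit on the reacting atoms of `C/[C:4](=[CH:6]/[C:9](c1c(F)c(F)c(F)c(F)c1F)=[O:7])[O:5][CH:8]=O>>C[C:4](/[CH:6]=[C:9](/c1c(F)c(F)c(F)c(F)c1F)[O:7][CH:8]=O)=[O:5]`? On the left, C4 carries the methyl group and O5, and O5 carries the formyl carbon C8. C6 links C4 to C9, which bears the pentafluorophenyl ring and the carbonyl oxygen O7.

What must change? O7-C8 forms and O5-C8 breaks. C4-O5 rises to a double bond, and O7-C9 drops to a single bond. In the bridge, C9-C6 rises to a double bond, and C6-C4 drops to a single bond.

The step drawn here, read from left to right, is a 1,5-shift of an acyl group between the two oxygens of an enol ester of a 1,3-dicarbonyl compound.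

How high should the barrier be? The forecaster pictured C8 as roughly tetrahedral at the saddle point. It reasoned that forcing a carbonyl carbon into that arrangement would cost energy. It also thought that O7 would be only a weak nucleophile.

Which end should lie lower? The forecaster expected the two isomers to be closely matched. It reasoned that the ortho fluorines would twist the ring and weaken its conjugation with the ketone at C9. It thought that the ring would pair favourably with the enol carbon C9 in the product. It judged that the methyl ketone at C4 would be a stable unit. It expected the product to lie below the reactant.

Now the height of the saddle point. What follows is electronic energy at ωB97M-V/def2-TZVP on geometries from B3LYP-D3(BJ)/def2-SVP in the gas phase wherever nothing else is named, with each barrier counted from the reactant at its lowest located minimum. The calculation finds a barrier of 13.2 kcal/mol in electronic energy above the reactant at its lowest located minimum at ωB97M-V/def2-TZVP//B3LYP-D3(BJ)/def2-SVP in the gas phase. The blind forecast of 28.0 kcal/mol for the barrier in electronic energy above the reactant at its lowest located minimum at ωB97M-V/def2-TZVP//B3LYP-D3(BJ)/def2-SVP in the gas phase was 14.8 kcal/mol too high.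

What does the kind of energy do to that height? Zero-point energy is the first correction, and with it the climb comes to a barrier of 12.9 kcal/mol in electronic energy with zero-point energy above the reactant at its lowest located minimum at ωB97M-V/def2-TZVP//B3LYP-D3(BJ)/def2-SVP in the gas phase. Enthalpy comes next, with a barrier of 12.3 kcal/mol in enthalpy above the reactant at its lowest located minimum at ωB97M-V/def2-TZVP//B3LYP-D3(BJ)/def2-SVP in the gas phase. The harmonic treatment brings a barrier of 13.8 kcal/mol in free energy (harmonic, 1 atm) above the reactant at its lowest located minimum at ωB97M-V/def2-TZVP//B3LYP-D3(BJ)/def2-SVP in the gas phase. Handling the low modes after Grimme yields a barrier of 13.5 kcal/mol in free energy (low modes after Grimme, 1 atm) above the reactant at its lowest located minimum at ωB97M-V/def2-TZVP//B3LYP-D3(BJ)/def2-SVP in the gas phase.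

For a free energy of dissolved species, the standard state is the fixed reference concentration at which each species is counted. Under that convention the harmonic treatment stands at a barrier of 13.8 kcal/mol in free energy (harmonic, 1 M) above the reactant at its lowest located minimum at ωB97M-V/def2-TZVP//B3LYP-D3(BJ)/def2-SVP in the gas phase. The Grimme treatment arrives at a barrier of 13.5 kcal/mol in free energy (low modes after Grimme, 1 M) above the reactant at its lowest located minimum at ωB97M-V/def2-TZVP//B3LYP-D3(BJ)/def2-SVP in the gas phase.

Where does the step lead? The step closes with a reaction energy in electronic energy between the minima at the two ends of the path at ωB97M-V/def2-TZVP//B3LYP-D3(BJ)/def2-SVP in the gas phase that comes to 0.1 kcal/mol. The calculation also returns a reaction energy in electronic energy between the minima at the two ends of the path at B3LYP-D3(BJ)/def2-SVP in the gas phase that comes to -0.2 kcal/mol. It further has a reaction energy in electronic energy between the separate, relaxed molecules of the two sides at ωB97M-V/def2-TZVP//B3LYP-D3(BJ)/def2-SVP in the gas phase that comes to 0.1 kcal/mol. The blind forecast of -1.0 kcal/mol for the reaction energy in electronic energy between the separate, relaxed molecules of the two sides at ωB97M-V/def2-TZVP//B3LYP-D3(BJ)/def2-SVP in the gas phase was 1.1 kcal/mol too low, which counts as a hit.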